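Let us put on the board what the forecaster has in front of it: the drawn structures, the list of bonds that change, the level and the medium, and no number of the calculation. Here is the reaction as drawn: `CCC(=O)[C:6]1=[C:3](C)[CH2:7][O:1][C:8](=O)[CH2:2]1>>CCC(=O)[C:6]([C:3](C)=[CH2:7])=[CH2:2].O=[C:8]=[O:1]`. As drawn, from left to right, this step is a retro-hetero-Diels-Alder loss of carbon dioxide from a 3,6-dihydro-2-pyranone to a diene.

We walk round the ring of the reactant: C6, C3, C7, O1, C8, C2 and back to C6, six atoms. C6 and C3 share the ring double bond. C6 bears the ketone, C3 bears a methyl group, and C8 bears a carbonyl oxygen. Two bonds break, C2-C8 and C7-O1. Then C2-C6 rises to a double bond, C3-C7 rises to a double bond, and O1-C8 rises to a double bond, while C6-C3 drops to a single bond. On the right of the board we have a diene and carbon dioxide.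

That much anyone can read off the drawing, and now we retell the forecaster's thinking. The forecaster pictured one pericyclic motion through a single transition state with both bonds partly broken. The forecaster reasoned that the ketone on C6 would stabilize negative charge building at C2. It reasoned that the methyl group on C3 would give the C7 end a weaker cationic stabilization. So C2-C8 was expected to be the more stretched bond at the transition state, and C7-O1 was expected to stretch less. The forecaster assumed a reaction near thermoneutral in enthalpy, so it expected a transition state in the central region. The forecaster argued that two sigma bonds would have to break with only partial compensation from the new pi bonds. It thought that the ketone conjugation would trim the barrier only modestly.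

We turn to the calculation and take the two breaking bonds one at a time. The optimised structures have C2-C8 at 1.52 Å at the reactant end of the path and C2-C8 at 1.74 Å at the transition state. The forecast of 2.35 Å for C2-C8 came out 0.61 Å too long. For the second bond, the path opens with C7-O1 at 1.42 Å at the reactant end of the path and reaches C7-O1 at 2.20 Å at the transition state. The forecast of 2.05 Å for C7-O1 came out 0.15 Å too short, which counts as a hit. But the guess that C2-C8 would be the more stretched bond does not hold: C7-O1 has stretched further.

Now we look at the saddle point itself. It carries a single imaginary frequency of 512i cm-1, and the path runs in one stage. We let that mode move the atoms on the board. Of the stretching of the two breaking bonds in the imaginary mode, C2-C8 makes up 55%.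

Next we ask how far each bond has come. Bond orders are Wiberg bond orders in the IAO basis and charges are IAO charges, at B3LYP-D3(BJ)/def2-SVP. At the saddle point we read a C2-C8 bond order of 0.64 at the transition state and a C7-O1 bond order of 0.28. Around the ring we find a C2-C6 bond order of 1.25, a C3-C7 bond order of 1.47 and an O1-C8 bond order of 1.51. For the remaining ring bond the figure is a C6-C3 bond order of 1.37. On the scale of bond order, C2-C8 stands at 34% of its change in bond order, and C7-O1 stands at 70% of its change in bond order. Along the path C7-O1 changes before C2-C8. The two breaking bonds have made 52% of their change in bond order on average at the transition state, with a synchronicity of 0.65 at the transition state. The blind forecast that the transition state would be central holds: the transition state is central.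

That leaves the height of the climb. The level is ωB97M-V/def2-TZVP//B3LYP-D3(BJ)/def2-SVP in the gas phase and the energies are given in enthalpy, unless something else is named; a barrier is counted from the reactant at its lowest located minimum. The calculation gives a 44.8 kcal/mol barrier in enthalpy above the reactant at its lowest located minimum at ωB97M-V/def2-TZVP//B3LYP-D3(BJ)/def2-SVP in the gas phase. The blind forecast of 40.0 kcal/mol for the barrier in enthalpy above the reactant at its lowest located minimum at ωB97M-V/def2-TZVP//B3LYP-D3(BJ)/def2-SVP in the gas phase came out 4.8 kcal/mol too low.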